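`CC(=O)[N-:3][N+:7](C)=[CH2:5].C=CC[CH:8]=[CH2:2]`

Two bonds have to be made, C5-C8 and N3-C2, and no bond has to be broken; the labels are those of the reaction as drawn, `CC(=O)[N-:3][N+:7](C)=[CH2:5].C=CC[CH:8]=[CH2:2]>>C=CC[C@H:8]1[CH2:5][N:7](C)[N:3](C(C)=O)[CH2:2]1`. As drawn, from left to right, this step is a 1,3-dipolar cycloaddition of an azomethine imine to an alkene. The dipole, `[CH2:5]=[N+:7](C)[N-:3]C(C)=O`, offers a chain of three reacting atoms: N3, N7 and C5. N3 carries the formal negative charge and an acetyl group. N7, the middle atom, carries the formal positive charge and a methyl group, and it is double-bonded to C5, a methylene end with two hydrogens. The alkene partner, `C=CC[CH:8]=[CH2:2]`, offers C8 and C2: C2 is a terminal methylene, and C8 bears one hydrogen and an allyl group. C5-N7 drops to a single bond, and C8-C2 drops to a single bond. The product, `C=CC[C@H:8]1[CH2:5][N:7](C)[N:3](C(C)=O)[CH2:2]1`, is a neutral five-membered ring of two adjacent nitrogens and three carbons, in which C8 is a stereocentre bearing the allyl group and N3 bears C2 beside its acetyl group. The saddle point has the endo shape, with the allyl group as the reference group. One level throughout, B3LYP-D3(BJ)/def2-SVP, geometries and harmonic frequencies included; 298.15 K, ideal gases at 1 atm each; in this class two molecules meet at the saddle point; each barrier is taken from the separated molecules. A Gibbs free energy of activation adds to the electronic barrier the changes in zero-point energy, thermal enthalpy and, times minus the temperature, entropy. The electronic barrier of this step, 7.8 kcal/mol, becomes 21.4 kcal/mol in free energy: the correction amounts to +13.6 kcal/mol. +12.8 kcal/mol is the entropy term by itself: where two molecules moved and turned freely, one unit does so at the saddle point, and the rest has become vibration. The class is counted over 101 steps: their median correction is +14.6 kcal/mol, and four in five of them fall between +13.8 kcal/mol and +15.4 kcal/mol; the step told here lies under that range. A margin of 0.8 kcal/mol around the electronic barrier plus 14.6 kcal/mol took in at least four in five of these steps: keep it for a further step. Tried on this step: 7.8 kcal/mol and 14.6 kcal/mol add up to 22.4 kcal/mol; the calculation gives 21.4 kcal/mol: 1.0 kcal/mol off, outside the margin.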